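In `[CH3:2][OH:6].C[C:5](C)=[N:1]c1cccc(C#N)c1>>[CH2:2]=[O:6].C[CH:5](C)[NH:1]c1cccc(C#N)c1`, two methyl groups sit on C5, the carbon of the imine, and N1, the nitrogen of that imine, carries a benzene ring with a cyano group meta to it. C5 and N1 are joined by a double bond, and neither C5 nor N1 carries a hydrogen as drawn. The other partner is an alcohol: C2 carries three hydrogens, H2 among them, and is joined by a single bond to O6, which carries H6. The cyano group stands on the ring and is joined to none of the named atoms; its triple bond and the ring appear unchanged on both sides of the arrow. The two methyl groups also stay on C5 as drawn. The products are formaldehyde and a secondary amine, and a count of atoms on each side tells what must move: the alcohol gives up two hydrogens and the imine takes up two. These two hydrogens start on different atoms and end on different atoms. H2 leaves C2 and ends on C5, so H2-C2 breaks and H2-C5 forms. H6 leaves O6 and ends on N1, so O6-H6 breaks and H6-N1 forms. C2-O6 rises to a double bond in formaldehyde, and C5-N1 drops to a single bond in the amine. In the product, C5 has four single bonds, to the two methyl groups, to N1 and to the former H2, while N1 carries the ring, C5 and the former H6. One arrow joins the two partners to the two products, so all of these bonds change in the same step. Each number in a solvent rests on single points at the gas-phase geometries, in electronic energy at B3LYP-D3(BJ)/def2-SVP, and is set against the gas phase; the barrier is counted from the complex of the two partners; up to 0.5 kcal/mol counts as about the same. The calculation finds for this step a barrier of 31.7 kcal/mol in the gas phase. In the conductor-like model acetonitrile lowers the barrier by 0.1 kcal/mol and toluene leaves it unchanged to the tenth of a kcal/mol: both count as about the same as in the gas phase. In SMD acetonitrile raises the barrier by 0.2 kcal/mol and toluene raises it by 0.4 kcal/mol: both count as about the same as in the gas phase. For each solvent the two continuum models, the conductor-like one and SMD, give barriers within 0.5 kcal/mol of each other. By charge is meant the IAO charge. The named atoms are C2, O6, H2 and H6 of the alcohol and C5 and N1 of the imine; at them H2-C5 and H6-N1 form, H2-C2 and O6-H6 break, C2-O6 rises to a double bond and C5-N1 drops to a single bond. Signs aside, the named atoms bear 0.21 e less charge at the transition state than at the reactant end of the path. Take 100 steps computed alike whose named atoms bear over 0.10 e less charge, signs aside, at the transition state: acetonitrile in the conductor-like model lowers the barrier in 31 of them, leaves it about the same in 35 and raises it in 34; this step is among the 35 with about the same barrier; in SMD acetonitrile leaves this step's barrier about the same.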